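Notes to self on the amide swap in `CC(=O)NCC(N)=O`. On seeing the structures, the forecaster thought of a four-centre exchange between two amide groups. Before retelling the rest, I fix the atoms, so I do not have to puzzle them out again later.

The labelled reactant is `C[C:7](=O)[NH:8]C[C:5](=O)[NH2:6]`. N8 is the secondary amide nitrogen. It carries the acetyl carbon C7 on one side and a methylene group on the other. That methylene group leads on to C5, the carbonyl carbon of the primary amide, and C5 carries N6. The products are `O=[C:5]1C[NH:8]1` and `C[C:7]([NH2:6])=O`. Reading the two sides against each other gives four changes. N8-C5 forms, and that closes a three-membered ring made of N8, the methylene carbon and C5. C7-N6 forms, which hands the amino group over to the acetyl carbon. C5-N6 breaks. N8-C7 breaks. The four reacting atoms C5, N6, C7 and N8 make up a four-membered ring at the transition state. Nothing else in the molecule is redrawn.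

Now the forecast. The forecaster reasoned that both carbonyl carbons would have to become roughly tetrahedral in one go, with no helper present. It reasoned that both amide groups would give up their usual stabilisation on the way, so the climb should be that of a costly gas-phase four-centre exchange. The forecaster argued that the small ring in the product should push the cost up further. The methyl group on the acetyl carbon was thought to help a developing positive character there, but the forecaster judged that this could not offset the rest. On geometry, the forecaster held that a product so poor in energy should pull the transition state toward the product side. It therefore expected the new ring bond from N8 to be fairly short already, and it expected the old bond from N8 to the acetyl carbon to be stretched beyond a normal amide bond.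

Next, what the calculation gives, geometry to begin with. The two bonds that break start out as ordinary amide bonds: the calculation gives a C5-N6 distance of 1.36 Å at the reactant end of the path and an N8-C7 distance of 1.36 Å. At the saddle point the four-membered ring shows 1.64 Å for N8-C5 and 1.58 Å for C7-N6 and 1.61 Å for C5-N6 and 1.96 Å for N8-C7 at the transition state. For reference, the ring bond ends up with an N8-C5 distance of 1.36 Å at the product end of the path.

To say how much of each bond is there I need a convention: bond orders are Wiberg bond orders in the IAO basis and charges are IAO charges, at B3LYP-D3(BJ)/def2-SVP. For the two breaking bonds the calculation finds that the bond order of C5-N6 at the transition state, 0.70, is larger than that of N8-C7, 0.38. For the two forming bonds it finds that the bond order of N8-C5 at the transition state, 0.63, is smaller than that of C7-N6, 0.76. As a single figure for the whole ring, on average the four forming and breaking bonds stand at 58% of their change in bond order at the transition state. On the course of the path, the path has a single stage, and along the path C5-N6 lags behind N8-C7.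

The charges on the two nitrogens are worth writing down as well. N8 goes from -0.31 e on N8 at the reactant end of the path to -0.44 e on N8 at the transition state. N6 goes from -0.49 e on N6 at the reactant end of the path to -0.33 e on N6 at the transition state.

Now the energies, and the convention for them: energies are given in electronic energy at ωB97M-V/def2-TZVP//B3LYP-D3(BJ)/def2-SVP in the gas phase, unless something else is named, and a barrier is counted from the minimum at the reactant end of the path. The calculation gives a barrier of 87.0 kcal/mol in electronic energy above the minimum at the reactant end of the path at ωB97M-V/def2-TZVP//B3LYP-D3(BJ)/def2-SVP in the gas phase. For the step as a whole it gives a reaction energy of 50.6 kcal/mol in electronic energy between the minima at the two ends of the path at ωB97M-V/def2-TZVP//B3LYP-D3(BJ)/def2-SVP in the gas phase.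

Finally the verdicts, item by item. On the height of the climb: the blind forecast of 72.0 kcal/mol for the barrier in electronic energy above the minimum at the reactant end of the path at ωB97M-V/def2-TZVP//B3LYP-D3(BJ)/def2-SVP in the gas phase came out 15.0 kcal/mol too low. On the ring-closing bond: the blind forecast of 1.80 Å for N8-C5 at the transition state came out 0.16 Å too long. On the bond from N8 to the acetyl carbon: the forecast of 1.95 Å for N8-C7 came out 0.01 Å too short, which counts as a hit. On where the saddle point lies along the path: the blind forecast that the transition state would be late does not hold: the transition state is central.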